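`C1CC1/[CH:8]=[CH:2]/[CH:3]=[CH2:4].N#C[C:9](C#N)=[CH2:5]`

The diene carries a cyclopropyl ring on its terminal carbon C8, and its other terminus, C4, is an unsubstituted methylene end. In the partner alkene, C9 bears two cyano groups, and C5 is a methylene end with no substituent. The step as drawn is `C1CC1/[CH:8]=[CH:2]/[CH:3]=[CH2:4].N#C[C:9](C#N)=[CH2:5]>>N#C[C:9]1(C#N)[C@@H:8](C2CC2)[CH:2]=[CH:3][CH2:4][CH2:5]1`. The step drawn here, read from left to right, is a Diels-Alder reaction.

Reading the two sides against each other, two bonds form, C4-C5 and C8-C9, and they close a six-membered ring in the product. C3-C2 rises to a double bond, while C4-C3, C2-C8 and C5-C9 each drop to a single bond. The saddle point of this step was located at B3LYP-D3(BJ)/def2-SVP in the gas phase, and there the reacting atoms form a ring of six atoms. The minima on both sides were optimised at that level as well, and every other level discussed here is a single point on those geometries. Three questions are open. How high is the barrier at the geometry's own level? What do the other levels give for the same structures? And what reaction energy belongs to each level?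

Energies are given in electronic energy at B3LYP-D3(BJ)/def2-SVP in the gas phase and a barrier is counted from the separated molecules, unless something else is named. For the first question, the optimised structures give a 1.0 kcal/mol barrier at B3LYP-D3(BJ)/def2-SVP in the gas phase, in electronic energy, above the separated molecules. A second starting point gives a 7.3 kcal/mol barrier at B3LYP-D3(BJ)/def2-SVP in the gas phase, in electronic energy, above the complex of the two partners. Counted from the complex of the two partners the barrier in electronic energy at B3LYP-D3(BJ)/def2-SVP in the gas phase is 6.3 kcal/mol higher than counted from the separated molecules. The depth of the complex is no sharp number here: in a double-zeta basis close partners borrow each other's basis functions, and that lowers both the complex and the transition state by a few kcal/mol against the separated molecules.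

The second question takes us to the single points on these geometries. One of them yields a 10.4 kcal/mol barrier at B3LYP/6-31G(d)//B3LYP-D3(BJ)/def2-SVP in the gas phase, in electronic energy, above the separated molecules. The other yields a 7.0 kcal/mol barrier at M06-2X/def2-TZVP//B3LYP-D3(BJ)/def2-SVP in the gas phase, in electronic energy, above the separated molecules.

Now the reaction energies, beginning with the level of the geometries. The calculation arrives at a -42.9 kcal/mol reaction energy at B3LYP-D3(BJ)/def2-SVP in the gas phase, in electronic energy, between the separate, relaxed molecules of the two sides. The first single point gives a -31.8 kcal/mol reaction energy at B3LYP/6-31G(d)//B3LYP-D3(BJ)/def2-SVP in the gas phase, in electronic energy, between the separate, relaxed molecules of the two sides. The second gives a -44.5 kcal/mol reaction energy at M06-2X/def2-TZVP//B3LYP-D3(BJ)/def2-SVP in the gas phase, in electronic energy, between the separate, relaxed molecules of the two sides.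

What remains is the distance between each single-point barrier and the barrier at the level of the geometries, taken in the same order. In electronic energy in the gas phase, the change from B3LYP-D3(BJ)/def2-SVP to B3LYP/6-31G(d)//B3LYP-D3(BJ)/def2-SVP raises the barrier, counted from the separated molecules, by 9.4 kcal/mol. In electronic energy in the gas phase, the change from B3LYP-D3(BJ)/def2-SVP to M06-2X/def2-TZVP//B3LYP-D3(BJ)/def2-SVP raises the barrier, counted from the separated molecules, by 6.0 kcal/mol.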